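Exam question: for the step `FC(F)(F)c1c[n:2][c:9]([N:7]=[N+:1]=[N-:4])cn1>>FC(F)(F)c1c[n:2]2[n:4][n:1][n:7][c:9]2cn1`, follow the path from the reactant end to the product end, and state how high the barrier is and where the transition state lies.

Answer: at the reactant end stands `FC(F)(F)c1c[n:2][c:9]([N:7]=[N+:1]=[N-:4])cn1`, an open azide chain on a six-membered ring. The ring holds four carbons and two nitrogens. The chain runs from C9 through N7 and N1 to N4; N1 carries the formal positive charge and N4 the formal negative one. C9 has N2 as a ring neighbour, and the trifluoromethyl group stands on the ring carbon two bonds from N2 on the other side. N2 and N4 share no bond here: the only link between them runs through C9, N7 and N1.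

The drawn product `FC(F)(F)c1c[n:2]2[n:4][n:1][n:7][c:9]2cn1` has a five-membered ring with four nitrogens in it, fused to the six-membered ring. Reactant and product contain the same atoms, and nothing leaves or joins. One bond forms, N2-N4, and it closes the new ring. C9 and N2 are the two atoms that both rings share in the product. The trifluoromethyl group stays on the same ring carbon.

As drawn, from left to right, this step is an azide-tetrazole ring closure.

Two quantities carry the account: the N2-N4 distance and the energy along the path. Energies are given in electronic energy at B3LYP-D3(BJ)/def2-SVP in the gas phase, unless something else is named, and a barrier is counted from the minimum at the reactant end of the path. The bond orders are of Wiberg's kind, in the IAO basis.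

The atoms to look at are N2 and N4. 26% into the stretch of the path in which the bonds change, the electronic energy at B3LYP-D3(BJ)/def2-SVP in the gas phase stands at 19.8 kcal/mol above the minimum at the reactant end of the path; N2-N4 is 2.19 Å long (bond order 0.23).

Where does the transition state lie? The transition state lies at 51% of the stretch of the path in which the bonds change.

What do N2 and N4 show at that place? 51% into the stretch of the path in which the bonds change, the electronic energy at B3LYP-D3(BJ)/def2-SVP in the gas phase stands at 22.1 kcal/mol above the minimum at the reactant end of the path; N2-N4 is 1.93 Å long (bond order 0.49).

How high is the barrier? The path crosses a barrier of 22.1 kcal/mol in electronic energy above the minimum at the reactant end of the path at B3LYP-D3(BJ)/def2-SVP in the gas phase. Right beside it stands a barrier of 21.3 kcal/mol in electronic energy above the minimum at the reactant end of the path at ωB97M-V/def2-TZVP//B3LYP-D3(BJ)/def2-SVP in the gas phase.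

How far has the bond change come at the transition state? Judged by how far the bond change has come at the transition state, 39% (under 40% early, over 60% late), the transition state is early; the per cent of the stretch says where it lies on the way, which is another measure.

At which place in the stretch does N2-N4 reach the middle of its change? N2-N4 reaches half of its change at 61% of the stretch of the path in which the bonds change. Along the path the bonds change in one stage.

The bond to look at here is N2-N4. 98% into the stretch of the path in which the bonds change, the electronic energy at B3LYP-D3(BJ)/def2-SVP in the gas phase stands at 8.9 kcal/mol above the minimum at the reactant end of the path; N2-N4 is 1.43 Å long (bond order 1.12).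

At 98% of that stretch the path is not yet at its end: the energy there lies 4.7 kcal/mol above the minimum at the product end of the path. For this step the calculation reports a reaction energy in electronic energy between the minima at the two ends of the path at B3LYP-D3(BJ)/def2-SVP in the gas phase that comes to 4.2 kcal/mol.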